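The bond to be made in `C1COC([C:9](/[CH:6]=[CH:8]\[CH:3]=[CH2:4])=[O:2])O1>>C1COC([C:9]2=[CH:6][CH:8]=[CH:3][CH2:4][O:2]2)O1` is C4-O2, which joins the terminal methylene carbon to the carbonyl oxygen. No bond breaks outright; the other five bonds involved change order. C9-O2, C4-C3 and C8-C6 each drop to a single bond, while C3-C8 and C6-C9 each rise to a double bond.

What does the reactant bring to this? Read along the chain, it runs from O2 to C9, then through C6, C8 and C3 to C4 at the methylene end. Double and single bonds alternate along this run: C9 to O2 double, C9 to C6 single, C6 to C8 double, C8 to C3 single, C3 to C4 double. The double bond between C6 and C8 is drawn cis, with C9 and C3 on the same side of it. Both ends of the new bond lie in one molecule, so the step is a ring closure with a single reactant.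

What else stands on the chain? A five-membered ring with two oxygens hangs on the carbonyl carbon through the ring carbon between those oxygens. Its atoms bear no labels, and its bonds stay as they are in this step.

How do the electrons move? The reactant has three double bonds along the chain, and the product has two in its new ring. Three electron pairs change places in this one step: one pair ends up in the new carbon-oxygen bond, and two end up in the new double bonds.

What stands at the end? The product has a six-membered ring with one oxygen and five carbons. O2 now has single bonds to C9 and C4, and C4 is a ring methylene. The ring keeps two double bonds, one between C9 and C6, the other between C8 and C3, and the carbonyl group is gone. The five-membered ring with two oxygens stays on C9.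

How high is the pass between these two structures?

No structure was relaxed in a solvent: each number there rests on single points at the gas-phase geometries and is set against the gas phase; energies are electronic, at B3LYP-D3(BJ)/def2-SVP, the barrier counted from the minimum at the reactant end of the path; 0.5 kcal/mol or less counts as about the same. The calculation finds for this ring closure a barrier of 15.6 kcal/mol in the gas phase.

Acetonitrile raises the barrier by 0.6 kcal/mol in the conductor-like model and lowers it by 0.1 kcal/mol in SMD: the second counts as about the same as in the gas phase. Toluene raises the barrier by 0.3 kcal/mol in the conductor-like model and lowers it by 0.3 kcal/mol in SMD: both count as about the same as in the gas phase. Acetonitrile and toluene leave the barrier about where the other does, 0.3 kcal/mol apart, both in the conductor-like model.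

By charge is meant the IAO charge. The labelled atoms are the carbonyl oxygen O2, the carbonyl carbon C9 and the chain carbons C6, C8, C3 and C4, and at them C4-O2 forms, C3-C8 and C6-C9 rise to double bonds, and C4-C3, C8-C6 and C9-O2 drop to single bonds. Signs aside, the labelled atoms bear about as much charge at the transition state as at the reactant end of the path. Take 100 steps computed alike whose labelled atoms bear about as much charge, signs aside, at the transition state: acetonitrile in the conductor-like model lowers the barrier in 51 of them, leaves it about the same in 33 and raises it in 16; this step is among the 16 with the higher barrier; in SMD acetonitrile leaves this step's barrier about the same.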